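Start with what sits on the reacting atoms. In `C[N-:1][N+:3]#[C:8]C(F)(F)F` the end nitrogen N1 carries a methyl group and the formal negative charge, the middle nitrogen N3 carries the formal positive charge, and C8 bears the trifluoromethyl group. In `C[C:9]#[C:4]CO` the triple bond runs between C9, which has a methyl group, and C4, which has the hydroxymethyl group. C8-C9 forms and N1-C4 forms in the same step, and the product `Cc1c(C(F)(F)F)nn(C)c1CO` is a five-membered ring with two neighbouring nitrogens.

The forecaster reasoned that the trifluoromethyl group would make C8 the electrophilic end of the dipole. It reasoned that C8 would pair with the methyl-bearing C9, and that N1 would then close onto C4. The forecaster judged the alkyne to be only weakly activated by its alkyl groups, and it thought that substitution at both alkyne carbons would add some cost. The forecaster assumed that the dipole would bend easily. For the reaction energy, the forecaster argued that trading the triple bond and the cumulated dipole bonds for two new single bonds and a ring of pi bonds should release a great deal of energy.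

Before any value, the convention: energies are given in electronic energy at ωB97M-V/def2-TZVP//B3LYP-D3(BJ)/def2-SVP in the gas phase, unless something else is named, and a barrier is counted from the separated molecules. The saddle point, where the reacting atoms form a ring of five, lies at an 8.5 kcal/mol barrier in electronic energy above the separated molecules at ωB97M-V/def2-TZVP//B3LYP-D3(BJ)/def2-SVP in the gas phase. The blind forecast of 12.0 kcal/mol for the barrier in electronic energy above the separated molecules at ωB97M-V/def2-TZVP//B3LYP-D3(BJ)/def2-SVP in the gas phase came out 3.5 kcal/mol too high. For the overall change the calculation finds a -117.7 kcal/mol reaction energy in electronic energy between the separate, relaxed molecules of the two sides at ωB97M-V/def2-TZVP//B3LYP-D3(BJ)/def2-SVP in the gas phase. On that side, the blind forecast of -78.0 kcal/mol for the reaction energy in electronic energy between the separate, relaxed molecules of the two sides at ωB97M-V/def2-TZVP//B3LYP-D3(BJ)/def2-SVP in the gas phase came out 39.7 kcal/mol too high.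

Now the same saddle point in other kinds of energy. With the vibrational ground level included, one gets a 9.4 kcal/mol barrier in electronic energy with zero-point energy above the separated molecules at ωB97M-V/def2-TZVP//B3LYP-D3(BJ)/def2-SVP in the gas phase. The enthalpy of activation is the heat content of the transition state minus that of the starting materials, thermal energy at the chosen temperature included. Here it is an 8.9 kcal/mol barrier in enthalpy above the separated molecules at ωB97M-V/def2-TZVP//B3LYP-D3(BJ)/def2-SVP in the gas phase. The free energy comes next, as a 23.7 kcal/mol barrier in free energy (harmonic, 1 atm) above the separated molecules at ωB97M-V/def2-TZVP//B3LYP-D3(BJ)/def2-SVP in the gas phase. Treating the soft vibrations differently leaves a 23.4 kcal/mol barrier in free energy (low modes after Grimme, 1 atm) above the separated molecules at ωB97M-V/def2-TZVP//B3LYP-D3(BJ)/def2-SVP in the gas phase. Changing the standard state as well leads to a 21.5 kcal/mol barrier in free energy (low modes after Grimme, 1 M) above the separated molecules at ωB97M-V/def2-TZVP//B3LYP-D3(BJ)/def2-SVP in the gas phase.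

The other question is where the count starts. The two partners form a complex on the way in, and from there the climb is a 12.2 kcal/mol barrier in electronic energy above the complex of the two partners at ωB97M-V/def2-TZVP//B3LYP-D3(BJ)/def2-SVP in the gas phase. In free energy from the same complex it is a 14.2 kcal/mol barrier in free energy (low modes after Grimme, 1 M) above the complex of the two partners at ωB97M-V/def2-TZVP//B3LYP-D3(BJ)/def2-SVP in the gas phase.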